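In `N#Cc1cccc([C@@H:2]2[CH:6]=[CH:3][CH2:9][O:7][S@@:4]2=O)c1>>N#Cc1cccc(/[CH:2]=[CH:6]/[CH:3]=[CH2:9])c1.O=[S:4]=[O:7]`, the aryl ring on C2 bears a cyano group in the meta position, and C2 itself carries one hydrogen and is bonded to S4 and C6. As drawn, from left to right, this step is a retro-hetero-Diels-Alder loss of sulfur dioxide from a sultine to a diene. The sultine `N#Cc1cccc([C@@H:2]2[CH:6]=[CH:3][CH2:9][O:7][S@@:4]2=O)c1` is a six-membered ring, built in sequence from C2, C6, C3, C9, O7 and S4. S4 stands between C2 and O7 and bears an exocyclic oxygen through a double bond; S4 and C2 are both drawn as stereocentres. C6 and C3 each carry one hydrogen and share the double bond of the ring. C9 is a methylene group, with O7 as its neighbour on the side toward sulfur.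

On the product side stand two separate molecules. The diene `[CH2:9]=[CH:3]/[CH:6]=[CH:2]/c1cccc(C#N)c1` is an open chain of four carbons, C2, C6, C3 and C9, with the aryl ring at C2 and a methylene end at C9. Its C2-C6 double bond is drawn trans, with the aryl ring and C3 on opposite sides. The second molecule, sulfur dioxide `O=[S:4]=[O:7]`, holds S4, O7 and the exocyclic oxygen. Two bonds break: C2-S4, between carbon and sulfur, and C9-O7, between carbon and oxygen. No bond appears between atoms that are unbonded in the sultine. C2-C6 rises to a double bond, C3-C9 rises to a double bond, O7-S4 rises to a double bond, and C6-C3 drops to a single bond.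

Only the level of the energy changes: the geometries are those of B3LYP-D3(BJ)/def2-SVP; all energies are electronic energies in the gas phase; reaction energies are differences between the separate, relaxed molecules of the two sides. This step's reaction energy reads 7.9 kcal/mol at M06-2X/def2-TZVP and 6.3 kcal/mol at ωB97M-V/def2-TZVP: a shift of -1.6 kcal/mol. In this class, with 326 steps counted, the shift has a median of -2.0 kcal/mol, eight of ten from -2.5 kcal/mol to -1.1 kcal/mol; among those counted, this step lies inside that span. Given a further step of the class, the reaction energy at ωB97M-V/def2-TZVP is estimated as the one at M06-2X/def2-TZVP less 2.0 kcal/mol; the margin is 0.9 kcal/mol (how far the span above reaches from its median); the margin tells how well the one level can stand in for the other in this class, not how accurate either is. This step by the rule: 7.9 kcal/mol less 2.0 kcal/mol comes to 5.9 kcal/mol, against 6.3 kcal/mol at ωB97M-V/def2-TZVP, a gap of 0.4 kcal/mol, inside the margin.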